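In `C[C:7](O)=[O:3].N[N:4]=[CH2:6]>>C[C:7]1(O)[O:3][CH2:6][N:4]1N`, C7-N4 and O3-C6 form, C7-O3 drops to a single bond and C6-N4 drops to a single bond: how far apart do the barriers of this step lie at two levels of calculation, does the step lie inside the span of its class, and what is to be allowed for on a next step of that class?

The steps of one class all share one pattern of changing bonds between the same elements; in this step a carbon-nitrogen bond forms, a carbon-oxygen bond forms, a carbon-nitrogen double bond becomes a single bond and a carbon-oxygen double bond becomes a single bond; the members are steps that start from two molecules, taken from a public data set and computed anew. For the class it counts which bonds change and which of them share an atom, nothing else in the molecules; no member has more than 9 non-hydrogen atoms.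

One reactant, `C[C:7](=[O:3])O`, is acetic acid: its carbonyl carbon C7 carries a methyl group and a hydroxyl group and is double-bonded to O3. The other, `[CH2:6]=[N:4]N`, is the hydrazone of formaldehyde: C6 is a methylene end double-bonded to N4, and N4 carries an amino group. Each new bond joins one molecule to the other: the carbon-nitrogen bond links the carbonyl carbon of the acid to the imine nitrogen, and the carbon-oxygen bond links the carbonyl oxygen to the methylene end. At the saddle point C7, O3, C6 and N4 make up a ring of four atoms. The product `C[C:7]1(O)[O:3][CH2:6][N:4]1N` contains a new four-membered ring of two carbons, one oxygen and one nitrogen. In it C7 bears the methyl group, the hydroxyl group, O3 and N4, while C6 is a methylene group bonded to O3 and N4.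

Electronic energies in the gas phase, barriers from the separated molecules; both levels on geometries from B3LYP-D3(BJ)/def2-SVP. This step's barrier reads 49.7 kcal/mol at B3LYP-D3(BJ)/def2-SVP and 51.0 kcal/mol at ωB97M-V/def2-TZVP, a move by +1.3 kcal/mol. Over 88 steps of the class, computed alike, that change has a median of +1.0 kcal/mol; its middle eight tenths run from -0.4 kcal/mol to +2.4 kcal/mol: this step lies inside that span. Here the allowance outweighs the class's median move, +1.0 kcal/mol; take the barrier at B3LYP-D3(BJ)/def2-SVP of a next step computed alike and add the median of its class; the barrier at ωB97M-V/def2-TZVP should lie within 1.4 kcal/mol of that: the sum lay that near in eight of ten or more of the steps counted. With nothing added this step's barriers at B3LYP-D3(BJ)/def2-SVP and at ωB97M-V/def2-TZVP lie 1.3 kcal/mol apart; once the median is added the distance is 0.3 kcal/mol (the sum: 50.7 kcal/mol): within the allowance. This step belongs to the 88 steps counted.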